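How do the bonds change in `N#Cc1ccc(-c2cn[c:5]([N:2]=[N+:8]=[N-:9])[n:4]c2)cc1>>N#Cc1ccc(-c2cn[c:5]3[n:2][n:8][n:9][n:4]3c2)cc1`, and how high is the barrier on the way?

Start with the one bond that has to be made: N4-N9. N4 is a nitrogen of the pyrimidine ring and N9 is the terminal nitrogen of the azido group. Nothing has to be broken as drawn: every atom keeps the neighbours it has, and N4 and N9 each gain one. C5-N2 and N8-N9 stay in place and change their bond order: C5-N2 gains bond order and N8-N9 loses it.

Now walk through the reactant from its far end. A cyano group is attached to a six-membered all-carbon ring, and the position opposite it on that ring carries the pyrimidine ring through a carbon-carbon bond. Across the pyrimidine ring from that carbon stands C5, the carbon between the two ring nitrogens. C5 carries the azido group, a chain that runs from N2 through N8 to N9. As drawn, N8 has a formal plus charge and N9 a formal minus charge. Of the two ring nitrogens beside C5, the labelled one is N4; the other is equivalent to it as drawn.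

Follow the atoms around: N4 is bonded to C5, C5 to N2, N2 to N8, and N8 to N9. Joining the two ends of that chain closes a ring.

The product has a five-membered ring of four nitrogens and one carbon, fused to the six-membered pyrimidine ring, and it is drawn with no formal charges. Reactant and product are isomers: no atom enters or leaves. The all-carbon ring and the cyano group take no part in the bond changes. What remains is the height of the saddle point between these two structures.

No structure was relaxed in a solvent: each number there rests on single points at the gas-phase geometries and is set against the gas phase; energies are electronic, at B3LYP-D3(BJ)/def2-SVP, the barrier counted from the minimum at the reactant end of the path; 0.5 kcal/mol or less counts as about the same. The calculation finds a barrier of 25.3 kcal/mol in the gas phase. In acetonitrile the conductor-like model lowers the barrier by 2.3 kcal/mol and SMD lowers it by 3.3 kcal/mol. In toluene the conductor-like model lowers the barrier by 1.1 kcal/mol and SMD lowers it by 1.8 kcal/mol. Acetonitrile leaves the barrier 1.2 kcal/mol below where toluene leaves it, both in the conductor-like model. The charges are IAO charges. The labelled atoms are the ring nitrogen N4, the ring carbon C5 and the azide nitrogens N2, N8 and N9; at them N4-N9 forms, C5-N2 gains bond order and N8-N9 loses bond order. The labelled atoms bear 0.40 e less charge, whatever its sign, at the transition state than at the reactant end of the path. Of every 100 steps computed alike whose labelled atoms bear over 0.10 e less charge, signs aside, at the transition state, acetonitrile in the conductor-like model lowers the barrier in 31, leaves it about the same in 35 and raises it in 34: this step is one of the 31 with the lower barrier; in SMD acetonitrile lowers this step's barrier.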